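Straight off the drawing, for later: `Fc1cccc([N:5]=[N+:6]=[N-:2])c1.N#C[C:3](C#N)=[CH2:4]>>N#C[C:3]1(C#N)[N:2]=[N:6][N:5](c2cccc(F)c2)[CH2:4]1`. N5 carries a phenyl ring with a fluorine meta to the point of attachment, and N5 is bonded to the central nitrogen N6, which in turn is bonded to the terminal nitrogen N2. As drawn, N6 has the formal plus and N2 the formal minus. That whole chain is an aryl azide. The other molecule is a small alkene: C3 carries two cyano groups, while C4 is a bare methylene end with two hydrogens and no substituent. So the two alkene carbons are very different as drawn, with both cyano groups on one end and nothing but hydrogen on the other.

Two molecules go in and one comes out, with no atom lost. N5-C4 forms between the nitrogen bearing the aromatic ring and the methylene end, and N2-C3 forms between the terminal nitrogen and the carbon bearing the cyano groups, while C4-C3 and N5-N6 each drop to a single bond. The product has a new five-membered ring of three nitrogens and two carbons, and its formal charges are gone. N5 now bears C4 as a third single-bonded neighbour, and C3 has become a quaternary carbon with N2 as its new neighbour.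

The numbers of 35 reactions of our own computing, each, as drawn, a 1,3-dipolar cycloaddition of an azide to an alkene, stand together on a card (a summary in numbers, counted over reactions of one class) of this reaction's class; without exception they pair an azide with 1,1-dicyanoethene or a 1,1-disubstituted alkene; the card takes, of each reaction, the path that bonds the substituted carbon of the alkene to the terminal nitrogen of the azide. At ωB97M-V/def2-TZVP//B3LYP-D3(BJ)/def2-SVP in the gas phase, all energies are electronic; a barrier counts from the separated molecules. Half of the card's barriers lie under 17.1 kcal/mol, half over it; the middle eight tenths reach from 15.1 kcal/mol to 22.0 kcal/mol. For a member left out, the estimate by the others' median lies 2.6 kcal/mol from its calculated barrier on the mean; it comes within two kcal/mol for 51% of the members. Without this reaction in the count the card's median, its estimate, is 17.1 kcal/mol. This reaction's barrier from the calculation itself is 15.9 kcal/mol. This barrier lies inside the span in which eight of ten of the card's barriers lie. By 1.2 kcal/mol the estimate is too high: a miss smaller than the card's mean error, 2.6 kcal/mol. At the saddle point, eight of ten of the card's reactions show N5-C4 at 1.92 Å to 2.16 Å; estimate 2.04 Å, calculation 1.92 Å; eight of ten of the card's reactions show N2-C3 at 2.17 Å to 2.38 Å; estimate 2.25 Å, calculation 2.38 Å. Which of the two forming bonds is the longer, the estimate has right: N2-C3.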